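`C=[C:2]1[N:3]([C:9](=O)O)[CH:1]1C`

Start with the bonds to be made and broken between C1, C2, N3 and C9: what must happen to get from one side to the other of `C=[C:2]1[N:3]([C:9](=O)O)[CH:1]1C>>C=[C:2]=[N:3][CH:1](C)[C:9](=O)O`? The steps classed with this one are steps that start from one molecule, taken from two public data sets and computed anew; they share one pattern of bonds with it: a carbon-carbon bond forms, a carbon-carbon bond breaks, a carbon-nitrogen bond breaks and a carbon-nitrogen single bond becomes a double bond. In the steps of one class the same bonds change and the same ones share an atom; the members have at most 10 non-hydrogen atoms.

What do you have on the left? A three-membered ring of C1, C2 and N3. C2 carries a methylene group outside the ring through a double bond, C1 carries a methyl group and one hydrogen, and N3 carries a carboxyl group through C9, which holds a carbonyl oxygen and a hydroxyl group. What has to change? The new bond C1-C9 forms, C1-C2 breaks, N3-C9 breaks, and N3-C2 rises to a double bond. What do you see at the saddle point? There the reacting atoms form a ring of four atoms: C1, C9, N3 and C2. And the product? It is an open chain. C1 now bears the carboxyl group through the new bond, besides its methyl group, its hydrogen and N3. C2 stands between the methylene carbon and N3, with a double bond on either side, and N3 bears C1 and C2 alone.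

On geometries from B3LYP-D3(BJ)/def2-SVP throughout: electronic energies in the gas phase, with barriers from the minimum at the reactant end of the path. From B3LYP/def2-SVP to B3LYP-D3(BJ)/def2-SVP this step's barrier goes from 72.8 kcal/mol to 72.0 kcal/mol: by -0.8 kcal/mol. Over 162 steps of the class, computed alike, that change has a median of -0.6 kcal/mol; its middle eight tenths run from -1.7 kcal/mol to +0.2 kcal/mol: this step lies inside that span. A median move of -0.6 kcal/mol is less than the scatter around it: the allowance counts for more than the median; for a next step of this class computed alike, add the class's median to its barrier at B3LYP/def2-SVP and allow 1.1 kcal/mol either way for the barrier at B3LYP-D3(BJ)/def2-SVP: the sum lay that near in eight of ten or more of the steps counted. Left as it stands, this step's 72.8 kcal/mol at B3LYP/def2-SVP lies 0.8 kcal/mol from its barrier at B3LYP-D3(BJ)/def2-SVP; the class's median added gives a sum of 72.2 kcal/mol, 0.2 kcal/mol away: within the allowance. The 162 steps counted include this step.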